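A: The forecaster saw the structures, the bonds that change, the level, the medium and what was asked. It saw no number of the calculation. The reaction as drawn is `Fc1cccc([C:2]2=[C:9](C(F)(F)F)[C@@H:6]3CC[C@H:8]2[C:4]3=[O:5])c1>>[O+:5]#[C-:4].Fc1cccc([C:2]2=[CH:8]CC[CH:6]=[C:9]2C(F)(F)F)c1`.

B: What does the drawing hold?

A: C4 carries O5 as a carbonyl group and forms a one-atom bridge between C6 and C8. C2 and C9 share a double bond. C2 bears the fluorinated aryl ring and C9 bears the trifluoromethyl group.

B: And what has to change?

A: C8-C4 and C6-C4 break, and C4 leaves with O5. C8-C2 and C9-C6 rise to double bonds and C4-O5 to a triple bond, while C2-C9 drops to a single bond.

A: The step drawn here, read from left to right, is a cheletropic loss of carbon monoxide from a cyclic ketone to a diene.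

B: What did the forecaster make of that before any number?

A: The forecaster reasoned that the departing bridge could interact with the alkene orbitals as the two bonds lengthened. It expected the bicyclic framework to give back its stored energy early and the products to lie well downhill. It therefore expected an early transition state, reached after moderate stretching. The release of a small molecule should also help the free energy barrier, and it guessed a figure for that barrier as well.

B: Did the two breaking bonds get the same treatment?

A: The forecaster reasoned that radical character at C6 would spread through the double bond onto C2, where the aryl group should stabilise it. Radical character at C8 would land on C9 beside the trifluoromethyl group and would gain less. So it expected C6-C4 to be somewhat longer than C8-C4 at the transition state.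

B: How high does the calculation go?

A: For the energies, barriers are counted from the minimum at the reactant end of the path; unless something else is named they are given in free energy (harmonic, 1 atm), in the gas phase, at ωB97M-V/def2-TZVP//B3LYP-D3(BJ)/def2-SVP.

B: And the value itself?

A: The barrier in free energy (harmonic, 1 atm) above the minimum at the reactant end of the path in the gas phase, always with the saddle point and the minima on both sides as optimised at B3LYP-D3(BJ)/def2-SVP, comes to 31.9 kcal/mol at B3LYP-D3(BJ)/def2-SVP, 31.8 kcal/mol at B3LYP/6-31G(d), 36.1 kcal/mol at PBE0-D3(BJ)/def2-TZVP, 39.4 kcal/mol at ωB97X-D/def2-SVP and 34.5 kcal/mol at ωB97M-V/def2-TZVP. The blind forecast of 22.0 kcal/mol for the barrier in free energy (harmonic, 1 atm) above the minimum at the reactant end of the path at ωB97M-V/def2-TZVP//B3LYP-D3(BJ)/def2-SVP in the gas phase lies 12.5 kcal/mol under the calculated value.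

B: Now the geometry. What happens to C8-C4?

A: The path starts with a C8-C4 distance of 1.54 Å at the reactant end of the path and reaches a C8-C4 distance of 2.08 Å at the transition state. The forecast of 2.12 Å for C8-C4 is 0.04 Å longer than the calculated value and counts as a hit.

B: And C6-C4?

A: Here the path starts with a C6-C4 distance of 1.55 Å at the reactant end of the path and reaches a C6-C4 distance of 2.12 Å at the transition state. The forecast of 2.20 Å for C6-C4 is 0.08 Å longer than the calculated value and counts as a hit. C8-C4 at the transition state, 2.08 Å, is shorter than C6-C4, 2.12 Å.

B: Where does the saddle point sit along the path?

A: A word on the scale: the bond orders are of Wiberg's kind, in the IAO basis and the charges are IAO charges, at B3LYP-D3(BJ)/def2-SVP. On that scale, the bond order of C8-C4 at the transition state, 0.40, and that of C6-C4, 0.38, are about the same.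

B: What about the ring bonds and the departing carbonyl group?

A: The ring has a bond order of 1.35 for C8-C2 at the transition state, a bond order of 1.37 for C9-C6 and a bond order of 1.33 for C2-C9. The carbonyl group shows a bond order of 2.25 for C4-O5. C4 starts with a charge of 0.40 e on C4 at the reactant end of the path and reaches a charge of 0.20 e on C4 at the transition state.

B: And the progress of the two breaking bonds?

A: C8-C4 has made 56% of its change in bond order, and C6-C4 has made 58% of its change in bond order. C6-C4 and C8-C4 are about equally far along at the transition state. The structure has a synchronicity of 0.98 at the transition state. Along the path the bonds change in one stage, and along the path C6-C4 and C8-C4 change together. The two breaking bonds have made 57% of their change in bond order on average at the transition state. The blind forecast that the transition state would be early does not hold: the saddle point is central.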